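Which bonds change in the step `CC(C)[CH:8]=[C:6]=O.COC(=O)OC[CH:3]=[O:9]>>COC(=O)OC[C@H:3]1[C@H:8](C(C)C)[C:6](=O)[O:9]1`, what barrier does the calculation give it, and what is to be allowed for on a next step of its class?

C8 of the ketene `CC(C)[CH:8]=[C:6]=O` bears one hydrogen and an isopropyl group, and a double bond joins it to C6. C6 has two neighbours only: C8 and the ketene oxygen, which it holds by a second double bond. In the aldehyde `COC(=O)OC[CH:3]=[O:9]`, C3 bears one hydrogen, a double bond to O9 and a methylene carbon. That methylene carbon carries the methyl carbonate group through one of the group's oxygens. As drawn, from left to right, this step is a [2+2] cycloaddition of a ketene with a carbonyl compound to a beta-lactone.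

Two bonds form, each between the two molecules: C8-C3 and C6-O9. The new bond C8-C3 joins the ketene carbon that bears the isopropyl group to the aldehyde carbon. The new bond C6-O9 joins the ketene carbon that holds the ketene oxygen to the aldehyde oxygen. C8-C6 drops to a single bond, and C3-O9 drops to a single bond. Two molecules enter and one leaves, with no atom lost. No hydrogen moves, and no bond within the isopropyl group or the methyl carbonate group changes.

The product `COC(=O)OC[C@@H:3]1[O:9][C:6](=O)[C@H:8]1C(C)C` holds a new four-membered ring of C3, C8, C6 and O9. C6 is now the carbonyl carbon of this ring, and O9 is the ring oxygen between C6 and C3. C8 bears its hydrogen and the isopropyl group, C3 bears its hydrogen and the methylene carbon with the carbonate, and both are stereocentres as drawn.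

Gas phase, electronic energies, barriers from the separated molecules; the geometries come from B3LYP-D3(BJ)/def2-SVP. 16.9 kcal/mol at B3LYP-D3(BJ)/def2-SVP, 21.4 kcal/mol at ωB97M-V/def2-TZVP: this step's barrier moves by +4.5 kcal/mol between the two. The class's own record, 357 steps computed alike: a median move of +4.8 kcal/mol, eight of ten from +3.5 kcal/mol to +6.6 kcal/mol: this step lies inside that span. For a next step of this class computed alike: add the class's median to the barrier at B3LYP-D3(BJ)/def2-SVP and allow for 1.8 kcal/mol: so near the sum came to the barrier at ωB97M-V/def2-TZVP in eight of ten or more of these steps. For this step too the sum came within the allowance: 21.7 kcal/mol, 0.3 kcal/mol from its barrier at ωB97M-V/def2-TZVP.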